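I start from the bonds in `N#C[C:2]#[N+:1][O-:7].C[C:5](C)=[N:6]C1CC1>>C[C:5]1(C)[O:7][N:1]=[C:2](C#N)[N:6]1C1CC1`. C2-N6 has to form, and O7-C5 has to form. Nothing has to break outright. C2-N1 is drawn triple on the left and double on the right. N6-C5 drops to a single bond. So N1, C2, N6, C5 and O7 close into a ring of five atoms. C2 keeps its cyano group, C5 keeps its two methyl groups, and N6 keeps its cyclopropyl group. As drawn, from left to right, this step is a 1,3-dipolar cycloaddition of a nitrile oxide to an imine.

At the saddle point the reacting atoms form a ring of five atoms. I take that saddle point, and the minima on both sides, as optimised at B3LYP-D3(BJ)/def2-SVP. Every other level here is a single point on those geometries. How high is the barrier? What is the reaction energy? How far do the two numbers differ from level to level?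

Unless something else is named, barriers are counted from the separated molecules and given in electronic energy, in the gas phase, at B3LYP-D3(BJ)/def2-SVP. The calculation gives a barrier of 5.1 kcal/mol above the separated molecules, in electronic energy at B3LYP-D3(BJ)/def2-SVP in the gas phase. For the step as a whole I have a -39.8 kcal/mol reaction energy between the separate, relaxed molecules of the two sides, in electronic energy at B3LYP-D3(BJ)/def2-SVP in the gas phase. That barrier is my reference for each shift.

I begin the tour with B3LYP/6-31G(d). The barrier comes out as a barrier of 11.5 kcal/mol above the separated molecules, in electronic energy at B3LYP/6-31G(d)//B3LYP-D3(BJ)/def2-SVP in the gas phase. Its partner is a -34.3 kcal/mol reaction energy between the separate, relaxed molecules of the two sides, in electronic energy at B3LYP/6-31G(d)//B3LYP-D3(BJ)/def2-SVP in the gas phase. From B3LYP-D3(BJ)/def2-SVP to B3LYP/6-31G(d)//B3LYP-D3(BJ)/def2-SVP the barrier, counted from the separated molecules, rises by 6.4 kcal/mol; both barriers are in electronic energy in the gas phase.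

Then I take B3LYP-D3(BJ)/6-31G(d). Here I read a barrier of 3.5 kcal/mol above the separated molecules, in electronic energy at B3LYP-D3(BJ)/6-31G(d)//B3LYP-D3(BJ)/def2-SVP in the gas phase. Beside it stands a -42.6 kcal/mol reaction energy between the separate, relaxed molecules of the two sides, in electronic energy at B3LYP-D3(BJ)/6-31G(d)//B3LYP-D3(BJ)/def2-SVP in the gas phase. From B3LYP-D3(BJ)/def2-SVP to B3LYP-D3(BJ)/6-31G(d)//B3LYP-D3(BJ)/def2-SVP the barrier, counted from the separated molecules, falls by 1.6 kcal/mol; both barriers are in electronic energy in the gas phase.

What about B3LYP-D3(BJ)/def2-TZVP? The saddle point now stands at a barrier of 6.8 kcal/mol above the separated molecules, in electronic energy at B3LYP-D3(BJ)/def2-TZVP//B3LYP-D3(BJ)/def2-SVP in the gas phase. The two sides are separated by a -35.9 kcal/mol reaction energy between the separate, relaxed molecules of the two sides, in electronic energy at B3LYP-D3(BJ)/def2-TZVP//B3LYP-D3(BJ)/def2-SVP in the gas phase. From B3LYP-D3(BJ)/def2-SVP to B3LYP-D3(BJ)/def2-TZVP//B3LYP-D3(BJ)/def2-SVP the barrier, counted from the separated molecules, rises by 1.7 kcal/mol; both barriers are in electronic energy in the gas phase.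

I keep that basis set and move on to ωB97M-V/def2-TZVP. The calculation now yields a barrier of 7.6 kcal/mol above the separated molecules, in electronic energy at ωB97M-V/def2-TZVP//B3LYP-D3(BJ)/def2-SVP in the gas phase. With it comes a -49.6 kcal/mol reaction energy between the separate, relaxed molecules of the two sides, in electronic energy at ωB97M-V/def2-TZVP//B3LYP-D3(BJ)/def2-SVP in the gas phase. From B3LYP-D3(BJ)/def2-SVP to ωB97M-V/def2-TZVP//B3LYP-D3(BJ)/def2-SVP the barrier, counted from the separated molecules, rises by 2.5 kcal/mol; both barriers are in electronic energy in the gas phase.

That leaves ωB97X-D/6-311+G(d,p). The barrier there is a barrier of 7.3 kcal/mol above the separated molecules, in electronic energy at ωB97X-D/6-311+G(d,p)//B3LYP-D3(BJ)/def2-SVP in the gas phase. The step as a whole comes with a -45.9 kcal/mol reaction energy between the separate, relaxed molecules of the two sides, in electronic energy at ωB97X-D/6-311+G(d,p)//B3LYP-D3(BJ)/def2-SVP in the gas phase. From B3LYP-D3(BJ)/def2-SVP to ωB97X-D/6-311+G(d,p)//B3LYP-D3(BJ)/def2-SVP the barrier, counted from the separated molecules, rises by 2.2 kcal/mol; both barriers are in electronic energy in the gas phase.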